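Nothing is taken on trust here, and the drawings come in at once: the first reaction is `[C-:13]#[O+:6].N[O:10][CH:14]=O>>N[O:10][C:13](=[O:6])[CH:14]=O`, and the second reaction is `O[C:11](=[O:4])[CH3:1].C[C:2](C)=[C:7]=N>>[H]/N=[CH:7]\[C:2](C)(C)[O:4][C:11](O)=[CH2:1]`.

Begin with the first reaction and check what goes in. One partner is carbon monoxide, `[C-:13]#[O+:6]`, drawn with a triple bond between C13 and O6, a negative formal charge on C13 and a positive formal charge on O6. The other partner, `N[O:10][CH:14]=O`, carries an amino group on the oxygen O10, and O10 is joined to C14, the carbon of a formyl group. C14 bears one hydrogen and a double bond to an oxygen without a label. A sceptic reads the product atom by atom, and `N[O:10][C:13](=[O:6])[CH:14]=O` gives the chain: amino group, O10, C13, C14. C13 stands between O10 and C14, two atoms that were directly joined at the start.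

Which bonds change? C13-C14 forms, and C13-O10 forms as well. C14-O10 breaks. C13-O6 is drawn triple at the start and double at the end. The hydrogen on C14 and the amino group on O10 stand where they stood. What is there at the end that was not there at the start is a carbon-carbon bond, with a carbonyl group at C13 right beside the formyl group at C14, and the two formal charges are gone from the drawing. In the transition state three of the four named atoms form a ring. Those three are C13, C14 and O10, and C13-O6 lies outside the ring.

The level is ωB97M-V/def2-TZVP on geometries from B3LYP-D3(BJ)/def2-SVP in the gas phase throughout; each barrier is counted from the separated molecules. Temperature 298.15 K; zero-point and thermal terms from a frequency calculation at B3LYP-D3(BJ)/def2-SVP. The first reaction's barrier in kcal/mol: electronic energy 56.7; with zero-point energy 57.4; enthalpy 56.4; free energy (harmonic, 1 atm) 67.5; free energy (low modes after Grimme, 1 M) 65.6.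

The second reaction has to be checked from its own atoms. One partner is acetic acid, `O[C:11](=[O:4])[CH3:1]`: a methyl carbon C1, with H1 as one of its three hydrogens, joined to the carboxyl carbon C11, which carries the double-bonded O4 and a hydroxyl group. The other partner, `C[C:2](C)=[C:7]=N`, has C2 bearing two methyl groups and double-bonded to C7, and C7 is in turn double-bonded to a nitrogen that carries a hydrogen.

Where does H1 go? H1-C7 forms, and O4-C2 forms. C1-H1 breaks. C1-C11 rises to a double bond, C11-O4 drops to a single bond, and C2-C7 drops to a single bond. The product is `[H]/N=[CH:7]\[C:2](C)(C)[O:4][C:11](O)=[CH2:1]`. Going through it from the nitrogen, C7 carries the former H1 and still has its double bond to the nitrogen, C2 carries its two methyl groups and O4, and O4 is joined to C11. C11 still has its hydroxyl group and ends in a methylene group at C1. The carboxyl group of the acid is gone, and a carbon-oxygen link joins what were separate partners. The reacting atoms form a ring of six atoms at the transition state: C1, H1, C7, C2, O4 and C11, in that order around it.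

The barrier of the second reaction, kind by kind, in kcal/mol: 57.5 (electronic energy), 56.2 (with zero-point energy), 55.4 (enthalpy), 69.2 (free energy, harmonic, 1 atm), 67.6 (free energy, low modes after Grimme, 1 M). Moving the standard state from 1 atm to 1 M lowers both free-energy barriers by 1.9 kcal/mol at 298.15 K (RT ln 24.46): in each reaction two molecules become one saddle point. Apart from the standard state, the last step moves the first reaction's barrier by 0.0 and the second's by +0.3 kcal/mol: the low modes' treatment after Grimme.

Now test the two drawings against each other, claim by claim. In each reaction two bonds form and one breaks. In the first reaction C13 takes up both of the new bonds. In the second reaction the new bonds fall on two neighbouring carbons, C7 and C2. On the formyl side, C14-O10 breaks. On the acetic acid side, C1-H1 breaks. The ring of reacting atoms in the first reaction has three atoms, all of them heavy, and the ring in the second reaction has six, H1 among them. The functional groups differ as well: a formyl group and an amino group stand in the first drawing, a carboxyl group and a carbon-nitrogen double bond in the second. Set the two reactions beside each other and count where the bonds to hydrogen sit: in the second reaction a hydrogen is among the atoms whose bonds form or break, in the first reaction none is; both start from two molecules and end as one; the two are paired because their electronic barriers lie within 5.0 kcal/mol, their heavy atoms within three, they share no molecule and are not of one class. In electronic energy the two barriers lie within 1.0 kcal/mol of each other; in free energy (low modes after Grimme, 1 M) the second reaction's is the higher by 2.0 kcal/mol. Zero-point energy changes the first reaction's barrier less the second's by +2.0, the step to enthalpy by -0.2, the step to free energy by -2.7 and the last step by -0.3 kcal/mol: -1.2 kcal/mol in all, from -0.8 kcal/mol in electronic energy to -2.0 kcal/mol in free energy (low modes after Grimme, 1 M); a plus raises the first reaction's barrier against the second's. Of the four steps the step to free energy moves the gap most; that step leads in 42 of every 100 pairs of this kind (a hydrogen at the changing bonds in one reaction alone; both from two molecules to one) chosen as this one is, computed alike, in which one step leads at all; the step to free energy and zero-point energy pull against each other. Going from enthalpy to free energy (harmonic, 1 atm) moves the second reaction's barrier by +13.8 and the first reaction's by +11.1 kcal/mol: the second reaction's step is the higher by 2.7 kcal/mol. The first reaction: translation +10.4, rotation +2.5, vibrations -1.8 kcal/mol: together the step of +11.1 kcal/mol from enthalpy to free energy (harmonic, 1 atm). The second reaction: translation +10.8, rotation +6.1, vibrations -3.1 kcal/mol: together the step of +13.8 kcal/mol from enthalpy to free energy (harmonic, 1 atm). The gap between the two steps comes from the motion of whole molecules (translation and rotation), 4.0 kcal/mol; 1.3 kcal/mol of it is taken back by the vibrations; the larger of the two differences comes from the motion of whole molecules in 82 of 100 pairs of this kind in which this step leads. In this pair, as in 67 of 100 of its kind, the lower zero-point step is that of the reaction with a hydrogen among the atoms whose bonds form or break; here every pair of the kind is counted, whichever step leads, and only the two zero-point steps are compared.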